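At the transition state of this step, which new bond is the longer, and how high does the barrier lie? The reaction as drawn is `c1(cc(c(OC)cc1)CN1C(/C(SC1=S)=C/c1ccc(cc1)S(=O)(=O)NC[C:2]#[CH:4])=O)Cl.C1CCCCC1[N:7]=[N+:5]=[N-:6]>>S=C1N(Cc2cc(Cl)ccc2OC)C(/C(S1)=C/c1ccc(S(=O)(=O)NC[c:2]2[n:6][n:5][n:7](C3CCCCC3)[cH:4]2)cc1)=O`. As drawn, the step is a cycloaddition of an azide to a terminal alkyne that gives the 1,4-triazole.

On the left side, C2 and C4 are the two carbons of the triple bond. C4 bears a hydrogen, and C2 bears the methylene group that links it to the sulfonamide nitrogen. In the azide, N7 carries the cyclohexyl ring, N5 is the central nitrogen and N6 is the terminal one. On the right side, C4-N7 is a new bond and C2-N6 is a new bond. The product holds a five-membered ring with three adjacent nitrogens. The aryl rings and the sulfur-containing ring of the substrate are drawn unchanged on both sides. OrbMol v2 (a neural network potential) provided both energies and geometries. The potential was built to copy ωB97M-V/def2-TZVPD. A small network trained on like steps at the potential's target DFT level corrected both geometries and energies.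

What has to be known here? The two alkyne carbons differ: one bears a hydrogen, the other a methylene group. Do the new bonds have equal lengths at the transition state? C2-N6 in the transition structure, 2.16 Å, is longer than C4-N7, 2.11 Å. The product has C4-N7 measuring 1.35 Å at the product end and C2-N6 measuring 1.36 Å at the end of the path.

Length alone leaves open how much bonding is present. GFN2-xTB gave both the charges and the Wiberg bond orders. The forming bonds show a C4-N7 bond order of 0.28 in the transition structure and a C2-N6 bond order of 0.27. And what remains of the triple bond and of the azide chain in that structure? Between the alkyne carbons stands a C4-C2 bond order of 2.57. The azide chain has an N7-N5 bond order of 1.47 and an N5-N6 bond order of 2.08.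

Now the remaining question: how high is the barrier? For the energies, counting starts at the separate molecules, in gas-phase electronic energy. The computation yields a 9.4 kcal/mol barrier. And where does the step finish? It comes out with a -83.9 kcal/mol reaction energy between the isolated, relaxed molecules of both sides. The barrier comes from one starting conformer.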